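`C[c:7]1[n:6][n:5](-c2ccccc2)[c:2](=O)[o:9]1`

A methyl group sits on C7 and a phenyl group on N5. C2 carries a carbonyl oxygen, while N6 and O9 are ring atoms bearing no substituent. The reaction as drawn is `C[c:7]1[n:6][n:5](-c2ccccc2)[c:2](=O)[o:9]1>>C[C:7]#[N+:6][N-:5]c1ccccc1.O=[C:2]=[O:9]`. The step drawn here, read from left to right, is a loss of carbon dioxide from a 1,3,4-oxadiazol-2(3H)-one to a nitrile imine.

How is the reactant put together? `C[c:7]1[n:6][n:5](-c2ccccc2)[c:2](=O)[o:9]1` is a single five-membered ring. Going round it from C7, a double bond joins C7 to N6, and single bonds run from N6 to N5, from N5 to C2, from C2 to O9 and from O9 back to C7. The two nitrogens are neighbours, and O9 stands between the two carbons.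

Which bonds stay out of the change? The bond from C7 to the methyl carbon and the bond from N5 to the phenyl ring are drawn alike on both sides of the arrow. The carbonyl bond at C2 is also a double bond on both sides.

Which bonds are lost? Two ring bonds break: C7-O9 and N5-C2. The ring atoms then fall into two sets, with C7, N6 and N5 in one and C2 and O9 in the other.

What is new in the products? C7-N6 rises to a triple bond, and C2-O9 rises to a double bond. `C[C:7]#[N+:6][N-:5]c1ccccc1` is an open chain: C7 bears the methyl group and the triple bond, N6 a formal positive charge, and N5 a formal negative charge and the phenyl group. In `O=[C:2]=[O:9]`, C2 bears two double bonds, one to O9 and one to the carbonyl oxygen of the ring.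

Barriers from the reactant at its lowest located minimum, in electronic energy, in the gas phase, on geometries optimised at B3LYP-D3(BJ)/def2-SVP. The barrier of this step: 54.1 kcal/mol at B3LYP/def2-SVP; 54.3 kcal/mol at B3LYP-D3(BJ)/def2-SVP; the move, +0.2 kcal/mol. For that change the class's median is +0.1 kcal/mol over 35 steps computed alike; eight of ten lie between -0.1 kcal/mol and +0.2 kcal/mol; this step lies at the upper edge of that span. A small median move, +0.1 kcal/mol: on a next step of this class computed alike allow for 0.2 kcal/mol around the barrier at B3LYP/def2-SVP with the median added: so near the sum came to the barrier at B3LYP-D3(BJ)/def2-SVP in eight of ten or more of these steps. This step's own sum, 54.2 kcal/mol, misses its barrier at B3LYP-D3(BJ)/def2-SVP by 0.1 kcal/mol: within the allowance.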